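At the reactant end of the path stand two separate molecules, and the step as drawn reads `FC(F)(F)[N+:8]#[C-:7].CO[c:2]1[n:9][n:5][c:1](OC)[n:6][n:11]1>>CO[C@:2]12/[C:7](=[N:8]\C(F)(F)F)[C@:1](OC)([N:5]=[N:9]1)[N:6]=[N:11]2`. As drawn, from left to right, this step is a [4+1] cycloaddition of an isocyanide to a 1,2,4,5-tetrazine.

The isocyanide is a short chain: the terminal carbon C7, formally negative, is triple-bonded to N8, formally positive, and N8 carries the trifluoromethyl group. The tetrazine is a six-membered ring of two carbons and four nitrogens. Going round it, one meets C2, N9, N5, C1, N6 and N11, and N11 is bonded back to C2. Two nitrogens separate C1 from C2 on either side of the ring, and each of these two carbons bears a methoxy group. In the product C7 is bonded to both C1 and C2. C7-C2 and C7-C1 are the two bonds that form, and no bond is drawn as breaking. Every ring atom keeps both of its ring neighbours, yet the ring is redrawn: N5-N9 and N11-N6 each rises to a double bond, while C2-N9, C2-N11, N6-C1 and C1-N5 each drops to a single bond. C1 and C2 each hold four single bonds in the product, to a methoxy oxygen, to two ring nitrogens and to C7. C7-N8, drawn triple in the isocyanide, is drawn double in the product. The trifluoromethyl group and both methoxy groups appear unchanged on the two sides of the drawing.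

To put numbers on this change of bonds, unless something else is named, barriers are counted from the complex of the two partners and given in electronic energy, in the gas phase, at B3LYP-D3(BJ)/def2-SVP. Likewise, charges are IAO charges and bond orders are Wiberg bond orders in the IAO basis.

Where on the path does the transition state lie? The transition state is reached at 48% of the stretch of the path in which the bonds change. The bonds to look at there are those from C7 to C2 and to C1: the point at 48% of the stretch of the path in which the bonds change has an electronic energy at B3LYP-D3(BJ)/def2-SVP in the gas phase of 24.4 kcal/mol above the complex of the two partners, with 2.08 Å for C7-C2 (bond order 0.34), 1.98 Å for C7-C1 (0.40).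

How high is this barrier? Computed, the climb comes out as a 24.4 kcal/mol barrier at B3LYP-D3(BJ)/def2-SVP in the gas phase, in electronic energy, above the complex of the two partners, and beside it stands a 26.0 kcal/mol barrier at ωB97M-V/def2-TZVP//B3LYP-D3(BJ)/def2-SVP in the gas phase, in electronic energy, above the complex of the two partners.

How far have the two forming bonds come at the transition state? At the transition state the two forming bonds stand, on average, at 43% of their change in bond order; under 40% counts as early and over 60% as late, so it is central; the per cent of the stretch measures something else, the place on the way. The path has a single stage.

Then C7-C2 and C7-C1 are the bonds to read once more: the point at 75% of the stretch of the path in which the bonds change has an electronic energy at B3LYP-D3(BJ)/def2-SVP in the gas phase of 15.8 kcal/mol above the complex of the two partners, with 1.76 Å for C7-C2 (bond order 0.69), 1.65 Å for C7-C1 (0.76). From the point at 75% of that stretch the energy has 11.0 kcal/mol yet to fall to the minimum at the product end of the path. The whole step has a reaction energy of 4.8 kcal/mol at B3LYP-D3(BJ)/def2-SVP in the gas phase, in electronic energy, between the minima at the two ends of the path.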